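Start with the groups, as drawn in `CC(C)c1ccc(/[N:9]=[CH:6]/[C:4](C)=[N+:2]=[N-:1])cc1>>CC(C)c1ccc(-[n:9]2[cH:6][c:4](C)[n:2][n:1]2)cc1`: an aryl ring with an isopropyl group para to the nitrogen sits on N9, one hydrogen sits on C6, and a methyl group sits on C4. As drawn, from left to right, this step is a ring closure of an alpha-diazoimine to a 1,2,3-triazole.

In the reactant, N9 is the imine nitrogen: it carries the aryl ring and is double-bonded to C6. C6 is the imine carbon, and its remaining single bond runs to C4. C4 is the diazo carbon, double-bonded to N2, and it bears the methyl group. N2 carries the formal positive charge and N1, the terminal nitrogen, carries the formal negative charge. So the chain runs N9, C6, C4, N2, N1, with the aryl ring at one end and a bare terminal nitrogen at the other. This is one molecule with no partner, and no atoms are gained or lost: reactant and product are isomers. One bond forms, N9-N1, joining the two ends of the chain, and none breaks. N9-C6 and C4-N2 drop to single bonds in the alternating drawing of the product, and C6-C4 gains double-bond character. N2-N1 is there on both sides of the drawing. The product has a new five-membered ring of three nitrogens and two carbons, and it carries no formal charges. In that triazole, the aryl ring stays on N9, while N1 and N2 bear no substituent.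

The geometries come from B3LYP-D3(BJ)/def2-SVP; the barriers, electronic energies in the gas phase, count from the minimum at the reactant end of the path. At M06-2X/def2-TZVP this step's barrier is 11.0 kcal/mol, at ωB97M-V/def2-TZVP 8.9 kcal/mol: a move by -2.1 kcal/mol. Over 31 steps of the class, computed alike, that change has a median of -2.2 kcal/mol; its middle eight tenths run from -2.3 kcal/mol to -2.2 kcal/mol: this step lies over the upper end of that span. A next step of this class computed alike: its barrier at M06-2X/def2-TZVP plus the class's median, give or take 0.1 kcal/mol, is what to expect at ωB97M-V/def2-TZVP: it held in eight of ten or more of these steps. On this step itself 11.0 kcal/mol with the median added gives 8.8 kcal/mol, 0.1 kcal/mol from the 8.9 kcal/mol at ωB97M-V/def2-TZVP: within that allowance; that allowance is the span's longer side: a step can lie beyond the nearer end of the span and within the allowance; taken as it is, the barrier at M06-2X/def2-TZVP misses that at ωB97M-V/def2-TZVP by 2.1 kcal/mol; this step is itself among the 31 steps counted.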